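`COC(=O)C[S@:6](=[O:4])[S:9][CH3:3]`

I start with the groups as drawn. S6 carries the doubly bonded O4 and a methylene that bears the ester group. S6 is also bonded to S9, and S9 carries a methyl group whose carbon is C3. H3 is one of the hydrogens on C3.

The step as drawn is `COC(=O)C[S@:6](=[O:4])[S:9][CH3:3]>>COC(=O)C[S:6][OH:4].[S:9]=[CH2:3]`. So H3-O4 forms, H3-C3 breaks and S9-S6 breaks. C3-S9 rises to a double bond, and S6-O4 drops to a single bond. At the transition state O4, S6, S9, C3 and H3 form a ring of five atoms.

The step drawn here, read from left to right, is a syn elimination of a thiosulfinate over five centres, giving a thiocarbonyl compound and a sulfenic acid.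

How high should this be? The forecaster reasoned that the long, soft S9-S6 bond and a basic O4 near the methyl hydrogens would make the geometry easy to reach. The forecaster assumed that an unactivated methyl hydrogen would keep the barrier from being very low. The ester group was expected to act as a mild spectator. The forecaster argued that S9-S6 should be weaker than a carbon-sulfur bond, and that this should ease the barrier. The forecaster reasoned that S9-S6 and H3-C3 would be traded for H3-O4 and a carbon-sulfur pi bond. It expected that pi bond to be weak and the step to be uphill on the electronic surface.

Now I need energies. Unless the sentence names something else, read every energy as electronic energy at ωB97M-V/def2-TZVP on geometries from B3LYP-D3(BJ)/def2-SVP in the gas phase and every barrier as measured from the reactant at its lowest located minimum.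

The calculation finds a barrier that comes to 28.0 kcal/mol above the reactant at its lowest located minimum, in electronic energy at ωB97M-V/def2-TZVP//B3LYP-D3(BJ)/def2-SVP in the gas phase. The blind forecast of 30.0 kcal/mol for the barrier in electronic energy above the reactant at its lowest located minimum at ωB97M-V/def2-TZVP//B3LYP-D3(BJ)/def2-SVP in the gas phase proved 2.0 kcal/mol too high, which counts as a hit.

Where do I count from? The minimum at the reactant end of the path is a starting point of its own, and from it I get a barrier that comes to 26.0 kcal/mol above the minimum at the reactant end of the path, in electronic energy at ωB97M-V/def2-TZVP//B3LYP-D3(BJ)/def2-SVP in the gas phase.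

Next I keep the geometries and change the method. On the geometries optimised at B3LYP-D3(BJ)/def2-SVP, the saddle point's and those of the minima on both sides, the barrier in electronic energy above the reactant at its lowest located minimum in the gas phase comes to 16.8 kcal/mol at B3LYP-D3(BJ)/def2-SVP, 22.6 kcal/mol at B3LYP/6-31G(d), 25.0 kcal/mol at B3LYP-D3(BJ)/def2-TZVP, 22.1 kcal/mol at M06-2X/6-31G(d) and 28.0 kcal/mol at ωB97M-V/def2-TZVP.

I take the shifts one at a time. From B3LYP-D3(BJ)/def2-SVP to B3LYP/6-31G(d)//B3LYP-D3(BJ)/def2-SVP the barrier, counted from the reactant at its lowest located minimum, rises by 5.8 kcal/mol; both barriers are in electronic energy in the gas phase. Next, from B3LYP-D3(BJ)/def2-SVP to B3LYP-D3(BJ)/def2-TZVP//B3LYP-D3(BJ)/def2-SVP the barrier, counted from the reactant at its lowest located minimum, rises by 8.2 kcal/mol; both barriers are in electronic energy in the gas phase. Finally, from B3LYP-D3(BJ)/def2-SVP to M06-2X/6-31G(d)//B3LYP-D3(BJ)/def2-SVP the barrier, counted from the reactant at its lowest located minimum, rises by 5.3 kcal/mol; both barriers are in electronic energy in the gas phase.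

Where does the step lead? I get a reaction energy that comes to 16.4 kcal/mol between the minima at the two ends of the path, in electronic energy at ωB97M-V/def2-TZVP//B3LYP-D3(BJ)/def2-SVP in the gas phase. I also get a reaction energy that comes to 8.4 kcal/mol between the minima at the two ends of the path, in electronic energy at B3LYP-D3(BJ)/def2-SVP in the gas phase. Then comes a reaction energy that comes to 22.2 kcal/mol between the separate, relaxed molecules of the two sides, in electronic energy at ωB97M-V/def2-TZVP//B3LYP-D3(BJ)/def2-SVP in the gas phase. The blind forecast of 12.0 kcal/mol for the reaction energy in electronic energy between the separate, relaxed molecules of the two sides at ωB97M-V/def2-TZVP//B3LYP-D3(BJ)/def2-SVP in the gas phase proved 10.2 kcal/mol too low.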